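The bonds to be made and broken in `O=[C:3]1[CH:5]=[CH:1][C@:7]1(F)c1ccncc1>>O=[C:3]=[CH:5]/[CH:1]=[C:7](\F)c1ccncc1` all lie among four labelled carbons: C3-C7 has to break, and no pair of atoms that stood apart has to be joined. The step drawn here, read from left to right, is an electrocyclic ring opening of a cyclobutenone to a vinylketene.

The reactant, `O=[C:3]1[CH:5]=[CH:1][C@:7]1(F)c1ccncc1`, is a four-membered carbocycle that holds one carbon-carbon double bond and one ketone group. Around that ring, C3 carries the oxygen and is joined to C5 and C7. C5 and C1 each bear one hydrogen and share the ring double bond. C7 stands between C1 and C3 and is the drawn stereocentre: beyond its two ring bonds it bears a fluorine atom and a pyridine ring, attached through the ring carbon opposite the pyridine nitrogen. C3 bears no hydrogen, and C7 bears none either.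

In the step, C3-C7 breaks and the four-membered ring opens. C3-C5 rises to a double bond, C1-C7 rises to a double bond, and C5-C1 drops to a single bond. The carbon-oxygen double bond at C3 is drawn the same on both sides, the hydrogens on C5 and C1 stay on their carbons, and the pyridine ring carries no change in its bonds as drawn.

What is new in the product, `O=[C:3]=[CH:5]/[CH:1]=[C:7](\F)c1ccncc1`, is the open chain: C3 now bears the oxygen and C5 through two double bonds, and C7 bears fluorine, the pyridine ring and a double bond to C1, with the fluorine drawn cis to C5. The stereocentre at C7 is gone.

Both barriers are electronic energies in the gas phase, counted from the reactant at its lowest located minimum, on geometries from B3LYP-D3(BJ)/def2-SVP. At M06-2X/def2-TZVP this step's barrier is 31.0 kcal/mol, at ωB97M-V/def2-TZVP 32.8 kcal/mol: a move by +1.8 kcal/mol. Among the 578 steps of its class computed alike the median move is +0.8 kcal/mol; between +0.4 kcal/mol and +1.2 kcal/mol lie eight of ten: this step lies over the upper end of that span. In eight of ten or more of these steps the class's median, added to the barrier at M06-2X/def2-TZVP, gave the barrier at ωB97M-V/def2-TZVP to within 0.4 kcal/mol: on a next step of the class computed alike allow for that much. Held against this step: the sum, 31.8 kcal/mol, lies 1.0 kcal/mol from the barrier at ωB97M-V/def2-TZVP, 32.8 kcal/mol: outside the allowance.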